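Notes to self, one step: `O=[C:6]1[CH2:9][C@:5](C2CC2)(C(F)(F)F)[O:7]1>>O=[C:6]=[O:7].FC(F)(F)[C:5](C1CC1)=[CH2:9]`. C5 carries a cyclopropyl ring and a trifluoromethyl group, and it is also bonded to the ring oxygen O7 and to the methylene carbon C9. C6 is the ring carbonyl carbon, joined to C9 and O7 and holding its exocyclic oxygen. The ring drawn on the left has four atoms. Going across the arrow, C9-C6 breaks and C5-O7 breaks, while C9-C5 rises to a double bond and O7-C6 rises to a double bond.

The step drawn here, read from left to right, is a loss of carbon dioxide from a beta-lactone ([2+2] cycloreversion to an alkene).

What I want pinned down is what "the barrier" means for this one saddle point. How high does it stand? From which point on the reactant side is the height taken? How far does the number move with the level, and with a continuum medium around the molecule?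

Convention for these notes: what follows is electronic energy at ωB97M-V/def2-TZVP on geometries from B3LYP-D3(BJ)/def2-SVP in the gas phase wherever nothing else is named, with each barrier counted from the reactant at its lowest located minimum. For this saddle point the calculation has a barrier in electronic energy above the reactant at its lowest located minimum at ωB97M-V/def2-TZVP//B3LYP-D3(BJ)/def2-SVP in the gas phase that comes to 43.3 kcal/mol.

Now the zero. The left side is a single molecule, so there is no pair of partners to pull apart. The path does reach a minimum of its own at its reactant end, and that makes a separate starting point. The same saddle point also carries a barrier in electronic energy above the minimum at the reactant end of the path at ωB97M-V/def2-TZVP//B3LYP-D3(BJ)/def2-SVP in the gas phase that comes to 42.2 kcal/mol.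

Now the level. The structures stay put and only the energy evaluation changes. Keeping the structures of the saddle point and of the minima on both sides as B3LYP-D3(BJ)/def2-SVP gave them, the barrier in electronic energy above the reactant at its lowest located minimum in the gas phase is 37.8 kcal/mol at B3LYP-D3(BJ)/def2-SVP, 36.6 kcal/mol at B3LYP-D3(BJ)/6-31G(d), 46.5 kcal/mol at M06-2X/6-31G(d), 41.7 kcal/mol at ωB97X-D/6-311+G(d,p) and 43.3 kcal/mol at ωB97M-V/def2-TZVP. Each of the other levels also has its own shift against the level that made the geometries. Taking them one at a time, in electronic energy in the gas phase, the change from B3LYP-D3(BJ)/def2-SVP to B3LYP-D3(BJ)/6-31G(d)//B3LYP-D3(BJ)/def2-SVP lowers the barrier, counted from the reactant at its lowest located minimum, by 1.2 kcal/mol. Next, in electronic energy in the gas phase, the change from B3LYP-D3(BJ)/def2-SVP to M06-2X/6-31G(d)//B3LYP-D3(BJ)/def2-SVP raises the barrier, counted from the reactant at its lowest located minimum, by 8.7 kcal/mol. And in electronic energy in the gas phase, the change from B3LYP-D3(BJ)/def2-SVP to ωB97X-D/6-311+G(d,p)//B3LYP-D3(BJ)/def2-SVP raises the barrier, counted from the reactant at its lowest located minimum, by 3.8 kcal/mol.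

Last come the continuum media, two models for each of two solvents. Taking one solvent, going from the gas phase to a conductor-like polarizable continuum model of acetonitrile at B3LYP-D3(BJ)/def2-SVP, in electronic energy, lowers the barrier, counted from the reactant at its lowest located minimum, by 4.6 kcal/mol. Staying with that solvent, going from the gas phase to the SMD (solvation model based on density) continuum model of acetonitrile at B3LYP-D3(BJ)/def2-SVP, in electronic energy, lowers the barrier, counted from the reactant at its lowest located minimum, by 4.2 kcal/mol. Over to the second solvent, going from the gas phase to a conductor-like polarizable continuum model of toluene at B3LYP-D3(BJ)/def2-SVP, in electronic energy, lowers the barrier, counted from the reactant at its lowest located minimum, by 2.4 kcal/mol. Staying there, going from the gas phase to the SMD (solvation model based on density) continuum model of toluene at B3LYP-D3(BJ)/def2-SVP, in electronic energy, lowers the barrier, counted from the reactant at its lowest located minimum, by 1.9 kcal/mol.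

That leaves where the step leads: the right side is two molecules, `O=C=O` and `C=C(C1CC1)C(F)(F)F`. For the step as a whole, the calculation lands on a reaction energy of -13.4 kcal/mol in electronic energy between the minima at the two ends of the path at B3LYP-D3(BJ)/def2-SVP in the gas phase. The companion figure is a reaction energy of -11.2 kcal/mol in electronic energy between the minima at the two ends of the path at ωB97M-V/def2-TZVP//B3LYP-D3(BJ)/def2-SVP in the gas phase.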